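What does "the barrier" mean for the step `Fc1c(F)c(F)c([N+:8]([CH-:9][CH:1]=[CH2:5])=[CH2:2])c(F)c1F>>Fc1c(F)c(F)c([N:8]2[CH:9]=[CH:1][CH2:5][CH2:2]2)c(F)c1F`, and which numbers can be quoted for its one saddle point?

The bond to be made is C2-C5: it forms between the methylene carbon on N8 and the terminal carbon of the vinyl group. No bond breaks as drawn. N8-C2 drops to a single bond, C1-C5 drops to a single bond, and C9-C1 rises to a double bond. The formal charges drawn on N8 and C9 are gone in the product, `Fc1c(F)c(F)c(N2C=CCC2)c(F)c1F`, which holds a ring of five atoms and keeps the pentafluorophenyl group on nitrogen. The step drawn here, read from left to right, is a 1,5-electrocyclisation of a C-vinyl azomethine ylide.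

How high is the saddle point on the way to that ring? How far does the number move from one kind of energy to the next? From which minimum is it counted?

One convention comes into force here: unless something else is named, an energy here is an electronic energy at ωB97M-V/def2-TZVP on geometries from B3LYP-D3(BJ)/def2-SVP in the gas phase, and a barrier is counted from the reactant at its lowest located minimum. The calculation gives a barrier of 8.0 kcal/mol in electronic energy above the reactant at its lowest located minimum at ωB97M-V/def2-TZVP//B3LYP-D3(BJ)/def2-SVP in the gas phase.

Zero-point energy is the vibrational energy that a molecule keeps even in its lowest vibrational state. With that term included, the step has a barrier of 8.0 kcal/mol in electronic energy with zero-point energy above the reactant at its lowest located minimum at ωB97M-V/def2-TZVP//B3LYP-D3(BJ)/def2-SVP in the gas phase. Going from electronic energy to electronic energy with zero-point energy at B3LYP-D3(BJ)/def2-SVP in the gas phase moves the barrier, counted from the reactant at its lowest located minimum, by 0.0 kcal/mol, which counts as about the same. Enthalpy is the next kind on the way, and here the step has a barrier of 7.3 kcal/mol in enthalpy above the reactant at its lowest located minimum at ωB97M-V/def2-TZVP//B3LYP-D3(BJ)/def2-SVP in the gas phase.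

Free energy comes after it: the step has a barrier of 9.2 kcal/mol in free energy (harmonic, 1 atm) above the reactant at its lowest located minimum at ωB97M-V/def2-TZVP//B3LYP-D3(BJ)/def2-SVP in the gas phase. Going from electronic energy to free energy (harmonic, 1 atm) at B3LYP-D3(BJ)/def2-SVP in the gas phase raises the barrier, counted from the reactant at its lowest located minimum, by 1.2 kcal/mol.

How much hangs on the low modes? Treated after Grimme, they bring the step to a barrier of 8.8 kcal/mol in free energy (low modes after Grimme, 1 atm) above the reactant at its lowest located minimum at ωB97M-V/def2-TZVP//B3LYP-D3(BJ)/def2-SVP in the gas phase. Going from electronic energy to free energy (low modes after Grimme, 1 atm) at B3LYP-D3(BJ)/def2-SVP in the gas phase moves the barrier, counted from the reactant at its lowest located minimum, by 0.8 kcal/mol, which counts as about the same.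

What of the standard state? Taken to the molar standard state, the harmonic treatment has a barrier of 9.2 kcal/mol in free energy (harmonic, 1 M) above the reactant at its lowest located minimum at ωB97M-V/def2-TZVP//B3LYP-D3(BJ)/def2-SVP in the gas phase. The treatment after Grimme has a barrier of 8.8 kcal/mol in free energy (low modes after Grimme, 1 M) above the reactant at its lowest located minimum at ωB97M-V/def2-TZVP//B3LYP-D3(BJ)/def2-SVP in the gas phase.

From where is all this counted? One molecule reacts here, so the count needs no pair of partners. The barriers so far start from the reactant at its lowest located minimum. The minimum at the reactant end of the path is a starting point of its own, and from it the step has a barrier of 8.0 kcal/mol in electronic energy above the minimum at the reactant end of the path at ωB97M-V/def2-TZVP//B3LYP-D3(BJ)/def2-SVP in the gas phase.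

Where does the step lead? The step has a -50.3 kcal/mol reaction energy in electronic energy between the minima at the two ends of the path at ωB97M-V/def2-TZVP//B3LYP-D3(BJ)/def2-SVP in the gas phase. The same path shows a -45.3 kcal/mol reaction energy in electronic energy between the minima at the two ends of the path at B3LYP-D3(BJ)/def2-SVP in the gas phase.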